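Begin with the ring in which the bonds change, the ring you see on the left of `CC1(C)[N:3]=[CH:7][O:2][CH2:6]1>>CC1(C)[N:3]([CH:7]=[O:2])[CH2:6]1`. A carbon-nitrogen bond forms, a carbon-oxygen bond breaks, a carbon-oxygen single bond becomes a double bond and a carbon-nitrogen double bond becomes a single bond: this pattern the step shares with the other members of its class, steps that start from one molecule, all from two public data sets, all recomputed at one level. The class takes in which changing bonds share an atom and leaves out all else in a structure; in size the members go up to 9 non-hydrogen atoms.

What do you have on the left? An oxazoline: a ring of five atoms, running from N3 through C7 and O2 to C6, and closed by a carbon that bears two methyl groups. That carbon is joined to both N3 and C6. N3 carries no hydrogen and has a double bond to C7. C7 carries one hydrogen and is joined to O2 by a single bond. C6 is a methylene carbon, and it links O2 to the carbon with the methyl groups.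

Which bonds change? Look at C6 and you have the answer for two of them: C6-O2 breaks and C6-N3 forms. Now look at C7: O2-C7 rises to a double bond and C7-N3 drops to a single bond. Where do these changes meet? At the saddle point, N3, C7, O2 and C6 form a ring of four atoms.

And what is new on the right? An aziridine: a ring of three atoms, made of N3, C6 and the carbon with the methyl groups. N3 now bears a formyl group, whose carbon is C7.

In this class one molecule passes through the saddle point; its barriers here are measured from the minimum at the reactant end of the path, at B3LYP-D3(BJ)/def2-SVP, on that level's own geometries and harmonic frequencies, the gas ideal at 1 atm, 298.15 K. Three terms lead from the electronic barrier to the free energy of activation: zero-point energy, thermal enthalpy, and minus the temperature times the entropy, each as a change. This step has an electronic barrier of 55.7 kcal/mol; in free energy it stands at 53.1 kcal/mol: a correction of -2.6 kcal/mol. Counted over 46 of the class's steps, the correction has a median of -1.9 kcal/mol; the middle four fifths reach from -3.6 kcal/mol to -0.4 kcal/mol; the step told here lies inside that range. For a further step of the class: its electronic barrier less 1.9 kcal/mol, margin 1.7 kcal/mol: enough in at least four of five counted steps. Here: 55.7 kcal/mol less 1.9 kcal/mol leaves 53.8 kcal/mol, against 53.1 kcal/mol computed: 0.7 kcal/mol apart, inside the margin.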